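`[BH3-:5][NH3+:9].Fc1cc(F)cc([N:8]=[CH2:6])c1>>[BH2:5][NH2:9].Fc1cc(F)cc([NH:8][CH3:6])c1`

`[BH3-:5][NH3+:9].COC(=O)c1ccc([N:8]=[CH2:6])cc1>>[BH2:5][NH2:9].COC(=O)c1ccc([NH:8][CH3:6])cc1`

As drawn, from left to right, either reaction is a transfer of two hydrogens from an amine borane to an imine.

Both reactions start from the same amine borane, in which boron B5 is joined to nitrogen N9. As drawn, B5 carries three hydrogens and a formal negative charge, and N9 carries three hydrogens and a formal positive charge. Among these hydrogens, H5 stands on B5 and H9 on N9. The partner in each case is an imine whose methylene carbon C6 is double-bonded to N8, and N8 carries a phenyl ring. In the 3,5-difluorophenyl member and the 4-(methoxycarbonyl)phenyl member alike, B5-H5 and H9-N9 break, H5-C6 and H9-N8 form, and C6-N8 drops to a single bond. The one group that is changed is the substituted phenyl ring, and it stands directly on N8, an atom that receives a new bond. In the 3,5-difluorophenyl member, a fluorine sits on each of the two ring carbons meta to the carbon bearing N8. In the 4-(methoxycarbonyl)phenyl member, the ester group sits para to that carbon. The products are a neutral molecule in which B5 and N9 each retain two hydrogens, and a secondary amine in which N8 bears the former H9, the ring and the methyl carbon C6, which now holds the former H5.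

Electronic energy and the gas phase hold for every barrier here; the energies at both levels rest on the geometries optimised at B3LYP-D3(BJ)/def2-SVP; the zero of both barriers is the separated molecules; a gap is called only where it is larger than 1.0 kcal/mol.

At M06-2X/def2-TZVP the calculation gives 4.8 kcal/mol for the 3,5-difluorophenyl member and 6.6 kcal/mol for the 4-(methoxycarbonyl)phenyl member, a gap of 1.8 kcal/mol with the 3,5-difluorophenyl member as the lower.

At ωB97M-V/def2-TZVP the barrier is 7.2 kcal/mol for the 3,5-difluorophenyl member and 8.8 kcal/mol for the 4-(methoxycarbonyl)phenyl member; the 3,5-difluorophenyl member's is the lower by 1.6 kcal/mol.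

With the change of level the 3,5-difluorophenyl member's barrier moves by +2.4 kcal/mol and the 4-(methoxycarbonyl)phenyl member's by +2.2 kcal/mol; the gap between the two, counted as the 4-(methoxycarbonyl)phenyl member's barrier less the 3,5-difluorophenyl member's, changes from +1.8 kcal/mol to +1.6 kcal/mol, by 0.2 kcal/mol.

Over 148 counted pairs, made of 122 reactions of this class, by size, the median move is 1.8 kcal/mol for a barrier and 0.3 kcal/mol for a gap, and eight gaps of ten move by 0.6 kcal/mol or less; of the 90 pairs whose gap is called at M06-2X/def2-TZVP, the order is kept at ωB97M-V/def2-TZVP by 80, turned round by none and too close to call for 10; this pair is one of those counted.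

When a further pair of the class is taken up, take the gap at M06-2X/def2-TZVP as the estimate of the gap at ωB97M-V/def2-TZVP, usually to within 0.6 kcal/mol; a single barrier is another matter: its median move, 1.8 kcal/mol, is at least twice the gap's, 0.3 kcal/mol; none of these numbers says how accurate either level is.

Here the gap moves by 0.2 kcal/mol and so lies within the 0.6 kcal/mol that eight of ten keep; the 3,5-difluorophenyl member has the lower barrier at M06-2X/def2-TZVP and at ωB97M-V/def2-TZVP alike: the order holds.

How often such an estimate holds was counted on some computed cases of the class; for further cases it may hold less often.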